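The drawing `C[C:7]#[N+:3][CH2-:2].CC(C)(C)[C:1]#[C:5]C>>CC(C)(C)[C:1]1=[C:5](C)[C:7](C)=[N:3][CH2:2]1` asks for two new bonds, C7-C5 and C2-C1, and marks none to be broken.

As drawn, from left to right, this step is a 1,3-dipolar cycloaddition of a nitrile ylide to an alkyne.

What does the first molecule bring? The nitrile ylide `[CH2-:2][N+:3]#[C:7]C` offers a chain of three reacting atoms, C7, N3 and C2. A triple bond joins C7 to N3, and C7 bears a methyl group. N3 carries the positive formal charge. C2 is a methylene end with two hydrogens and carries the negative formal charge.

What does the second molecule bring? The alkyne `C[C:5]#[C:1]C(C)(C)C` has its triple bond between C1 and C5. C1 bears a tert-butyl group and C5 a methyl group.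

What is new in the product `C[C:7]1=[N:3][CH2:2][C:1](C(C)(C)C)=[C:5]1C`? A five-membered ring of C1, C5, C7, N3 and C2 has closed, and it carries no formal charges. C1-C5 is now a double bond in that ring, with the tert-butyl group on C1 and the methyl group on C5. The carbon-nitrogen link between C7 and N3 is a double bond as well, and C2 is a ring methylene.

Both barriers are electronic energies in the gas phase, counted from the complex of the two partners, on geometries from B3LYP-D3(BJ)/def2-SVP.

+1.1 kcal/mol: by so much this step's barrier moves from B3LYP-D3(BJ)/def2-SVP, 16.0 kcal/mol, to ωB97M-V/def2-TZVP, 17.1 kcal/mol. The median move among 61 steps of its class computed alike is +1.2 kcal/mol; between +0.5 kcal/mol and +1.9 kcal/mol fall eight of ten moves: this step lies inside that span. The barrier at ωB97M-V/def2-TZVP of a next step computed alike is estimated by its barrier at B3LYP-D3(BJ)/def2-SVP with the class's median added, give or take 0.7 kcal/mol: it held in eight of ten or more of these steps. Left as they are, this step's two barriers are 1.1 kcal/mol apart; the sum comes to 17.2 kcal/mol with the median, 0.1 kcal/mol away: within the allowance. This step is one of the 61 steps counted.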